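Student: In `C/[CH:8]=[C:4](\N)[C@H:7](C)[CH:6]=O>>C[C@H:8]([CH:6]=O)/[C:4](N)=[CH:7]\C`, how does the formyl group get from one carbon to the other, and how high is the climb?

Start with what the drawing shows. The reactant `C/[CH:8]=[C:4](\N)[C@H:7](C)[CH:6]=O` has a central carbon, C4, that carries an amino group. On one side C4 is joined by a double bond to C8, which bears a methyl group and a hydrogen. On the other side C4 is joined by a single bond to C7, a saturated carbon with a methyl group, a hydrogen and the formyl carbon C6. In the product `C/[CH:7]=[C:4](/N)[C@H:8](C)[CH:6]=O` the formyl group sits on C8. So C6-C8 forms and C7-C6 breaks. C7-C4 rises to a double bond, and C4-C8 drops to a single bond. The reacting atoms C8, C4, C7 and C6 make a ring of four atoms at the transition state.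

What would one expect from these structures alone? A forecaster reasoned that the lone pair of the amino group would push electron density onto C8. It thought that C8 could then attack the carbonyl carbon C6. It expected the old link between C7 and the formyl carbon to stretch only once the new link was built up, so the forecaster pictured an addition stage followed by a fragmentation stage around one saddle point. The forecaster judged that a saddle point with the new bond formed and the old one still in place should lie in the middle of the path. The forecaster argued that the tight four-membered arrangement would make the barrier high, though it thought the nitrogen would temper it.

Now walk along the computed path. Two conventions come in here: unless something else is named, an energy here is an electronic energy at B3LYP-D3(BJ)/def2-SVP in the gas phase, and a barrier is counted from the minimum at the reactant end of the path. Also, bond orders are Wiberg bond orders in the IAO basis and charges are IAO charges.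

Look at the formyl carbon on the way up, and at its distance to each of its two partners: 25% into the stretch of the path in which the bonds change, the electronic energy at B3LYP-D3(BJ)/def2-SVP in the gas phase stands at 25.9 kcal/mol above the minimum at the reactant end of the path; C6-C8 is 2.21 Å long (bond order 0.18), C7-C6 is 1.59 Å long (0.89).

Where is the top? In the calculation, the transition state comes at 53% of the stretch of the path in which the bonds change. On its place along the path, the blind forecast that the transition state would be central holds: judged by how far the bond changes have come, the transition state is central.

How high is it? The summit of this path corresponds to a barrier in electronic energy above the minimum at the reactant end of the path at B3LYP-D3(BJ)/def2-SVP in the gas phase that comes to 46.2 kcal/mol. A single-point energy on the same geometries yields a barrier in electronic energy above the minimum at the reactant end of the path at ωB97M-V/def2-TZVP//B3LYP-D3(BJ)/def2-SVP in the gas phase that comes to 47.9 kcal/mol. For the height, the blind forecast of 34.0 kcal/mol for the barrier in electronic energy above the minimum at the reactant end of the path at B3LYP-D3(BJ)/def2-SVP in the gas phase came out 12.2 kcal/mol too low.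

Do the two bonds to C6 change one after the other? For the new bond, C6-C8 reaches half of its change at 47% of the stretch of the path in which the bonds change, and for the old one, C7-C6 reaches half of its change at 57% of that stretch. Concerning the sequence, the blind forecast that C6-C8 would change before C7-C6 along the path has the numbers leaning its way: they put C6-C8 ahead, though not by enough on every measure for a firm call. The forecast that the path would run in two stages does not hold: the path has a single stage.

Finally, look at the same two distances on the product side of the summit, where C6 is settling on C8: 77% into the stretch of the path in which the bonds change, the electronic energy at B3LYP-D3(BJ)/def2-SVP in the gas phase stands at 29.2 kcal/mol above the minimum at the reactant end of the path; C6-C8 is 1.62 Å long (bond order 0.87), C7-C6 is 2.19 Å long (0.22).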